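The question is how high the barrier of the step below is, given that one saddle point can be quoted as several correct numbers.

In `CO[C@H:2]1[C:7](=O)[CH:8]=[C:9]1c1cccc(F)c1>>CO/[CH:2]=[C:9](\c1cccc(F)c1)[CH:8]=[C:7]=O`, C2 carries a methoxy group and a hydrogen, C7 is the carbonyl carbon, C8 carries a hydrogen, and C9 carries the fluorophenyl group. The reactant holds a four-membered ring. C2 is joined to both C7 and C9 by single bonds, and C8 and C9 share the double bond of the ring. Reading across the arrow, C7-C2 breaks. C7-C8 rises to a double bond, C9-C2 rises to a double bond, and C8-C9 drops to a single bond. The step drawn here, read from left to right, is an electrocyclic ring opening of a cyclobutenone to a vinylketene.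

Three things stay open. How high does the saddle point stand above the reactant? How far does that number move from one kind of energy to the next? And from which minimum is it counted?

To begin with the convention, unless something else is named, an energy here is an electronic energy at ωB97M-V/def2-TZVP on geometries from B3LYP-D3(BJ)/def2-SVP in the gas phase, and a barrier is counted from the reactant at its lowest located minimum. On that footing the step has a barrier of 25.5 kcal/mol in electronic energy above the reactant at its lowest located minimum at ωB97M-V/def2-TZVP//B3LYP-D3(BJ)/def2-SVP in the gas phase. This bare electronic number is the starting value for the kinds of energy that come next.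

The first correction is the zero-point energy. With it, the calculation arrives at a barrier of 23.8 kcal/mol in electronic energy with zero-point energy above the reactant at its lowest located minimum at ωB97M-V/def2-TZVP//B3LYP-D3(BJ)/def2-SVP in the gas phase. Read as a shift, going from electronic energy to electronic energy with zero-point energy at B3LYP-D3(BJ)/def2-SVP in the gas phase lowers the barrier, counted from the reactant at its lowest located minimum, by 1.7 kcal/mol.

The enthalpy of activation is the difference in enthalpy between the transition state and the reactant, with the zero-point and thermal terms included in each. Here the step shows a barrier of 23.9 kcal/mol in enthalpy above the reactant at its lowest located minimum at ωB97M-V/def2-TZVP//B3LYP-D3(BJ)/def2-SVP in the gas phase. As a shift, going from electronic energy to enthalpy at B3LYP-D3(BJ)/def2-SVP in the gas phase lowers the barrier, counted from the reactant at its lowest located minimum, by 1.7 kcal/mol.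

Free energy is the next kind. Taken with harmonic modes, it gives a barrier of 23.5 kcal/mol in free energy (harmonic, 1 atm) above the reactant at its lowest located minimum at ωB97M-V/def2-TZVP//B3LYP-D3(BJ)/def2-SVP in the gas phase. Going from electronic energy to free energy (harmonic, 1 atm) at B3LYP-D3(BJ)/def2-SVP in the gas phase lowers the barrier, counted from the reactant at its lowest located minimum, by 2.0 kcal/mol.

The treatment of the low modes is the next setting to change. After Grimme, the step has a barrier of 23.7 kcal/mol in free energy (low modes after Grimme, 1 atm) above the reactant at its lowest located minimum at ωB97M-V/def2-TZVP//B3LYP-D3(BJ)/def2-SVP in the gas phase. Going from electronic energy to free energy (low modes after Grimme, 1 atm) at B3LYP-D3(BJ)/def2-SVP in the gas phase lowers the barrier, counted from the reactant at its lowest located minimum, by 1.8 kcal/mol.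

The last setting is the standard state. With harmonic modes, the step has a barrier of 23.5 kcal/mol in free energy (harmonic, 1 M) above the reactant at its lowest located minimum at ωB97M-V/def2-TZVP//B3LYP-D3(BJ)/def2-SVP in the gas phase. With the low modes after Grimme, it has a barrier of 23.7 kcal/mol in free energy (low modes after Grimme, 1 M) above the reactant at its lowest located minimum at ωB97M-V/def2-TZVP//B3LYP-D3(BJ)/def2-SVP in the gas phase.

From where is all this counted? One molecule reacts here, so no complex of two partners enters the count. A second count of the same saddle point comes to a barrier of 25.5 kcal/mol in electronic energy above the minimum at the reactant end of the path at ωB97M-V/def2-TZVP//B3LYP-D3(BJ)/def2-SVP in the gas phase.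

The step leads to `CO/C=C(/C=C=O)c1cccc(F)c1`. The step has a reaction energy of 1.1 kcal/mol in electronic energy between the minima at the two ends of the path at ωB97M-V/def2-TZVP//B3LYP-D3(BJ)/def2-SVP in the gas phase. The same path has a reaction energy of -1.1 kcal/mol in electronic energy between the minima at the two ends of the path at B3LYP-D3(BJ)/def2-SVP in the gas phase.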